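`CS[C:2](=[S:7])[O:3][c:5]1ccccc1-c1ccc(Br)cc1`

Two bonds at C5 are at stake in `CS[C:2](=[S:7])[O:3][c:5]1ccccc1-c1ccc(Br)cc1>>CS[C:2]([S:7][c:5]1ccccc1-c1ccc(Br)cc1)=[O:3]`: C5-S7 forms and C5-O3 breaks. As drawn, from left to right, this step is a 1,3 shift of an aryl group from oxygen to sulfur in O-aryl thiono compounds. In the drawn reactant, C5 is a carbon of a benzene ring, and the ring carbon next to it carries a para-bromophenyl group. O3 links C5 to C2, and C2 also bears S7, doubly bonded, and a methylsulfanyl group. In the drawn product, S7 stands between C2 and C5, and O3 is the doubly bonded atom on C2. So, as drawn, O3-C2 rises to a double bond and C2-S7 drops to a single bond in the same step.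

The saddle point between these two structures and the minima on both sides were optimised at B3LYP-D3(BJ)/def2-SVP, in gas phase. Every other level discussed here is a single point on those optimised structures. How high does the saddle point lie, and what does the reaction energy come to? How far do these numbers differ from level to level? Unless the sentence names something else, read every energy as electronic energy at B3LYP-D3(BJ)/def2-SVP in the gas phase and every barrier as measured from the reactant at its lowest located minimum.

For the passage of the aryl group from O3 to S7, the calculation finds a barrier of 40.8 kcal/mol at B3LYP-D3(BJ)/def2-SVP in the gas phase, in electronic energy, above the reactant at its lowest located minimum. For the two ends of the step, the computed figure is a reaction energy of -12.8 kcal/mol at B3LYP-D3(BJ)/def2-SVP in the gas phase, in electronic energy, between the reactant and the product, each at its lowest located minimum.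

What does another basis set give? The first single point changes the basis set and yields a barrier of 39.7 kcal/mol at B3LYP-D3(BJ)/6-31G(d)//B3LYP-D3(BJ)/def2-SVP in the gas phase, in electronic energy, above the reactant at its lowest located minimum. For the two ends of the step, it yields a reaction energy of -12.1 kcal/mol at B3LYP-D3(BJ)/6-31G(d)//B3LYP-D3(BJ)/def2-SVP in the gas phase, in electronic energy, between the reactant and the product, each at its lowest located minimum.

The second single point changes both functional and basis set, and it yields a barrier of 44.9 kcal/mol at M06-2X/def2-TZVP//B3LYP-D3(BJ)/def2-SVP in the gas phase, in electronic energy, above the reactant at its lowest located minimum. Its figure for the two ends of the step is a reaction energy of -12.4 kcal/mol at M06-2X/def2-TZVP//B3LYP-D3(BJ)/def2-SVP in the gas phase, in electronic energy, between the reactant and the product, each at its lowest located minimum. From B3LYP-D3(BJ)/def2-SVP to M06-2X/def2-TZVP//B3LYP-D3(BJ)/def2-SVP the barrier, counted from the reactant at its lowest located minimum, rises by 4.1 kcal/mol; both barriers are in electronic energy in the gas phase.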